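`Fc1c(F)c(F)c(/[CH:1]=[S+:5]/[O-:4])c(F)c1F.C[C:2]#[C:7]Br>>C[C:2]1=[C:7](Br)[C@H:1](c2c(F)c(F)c(F)c(F)c2F)[S:5][O:4]1`

`CC(C)/[CH:1]=[S+:5]/[O-:4].C[C:2]#[C:7]Br>>CC(C)[C@@H:1]1[S:5][O:4][C:2](C)=[C:7]1Br`

The pair shown is made of two reactions of a single class: from left to right as drawn, a 1,3-dipolar cycloaddition of a sulfine (a thiocarbonyl oxide) to an alkyne each time.

Only the group on C1 differs between the two drawings: pentafluorophenyl in the pentafluorophenyl member, isopropyl in the isopropyl member. Note to self: both left-hand sides are built alike. One molecule is the sulfine, with C1 doubly bonded to S5 and S5 bonded to O4; S5 has a formal plus charge, O4 a formal minus charge, and C1 bears one hydrogen and the group. The other is the alkyne, C2 triply bonded to C7, with a methyl group on C2 and bromine on C7. Each right-hand side is one neutral molecule, a ring of five atoms running C1, S5, O4, C2, C7. Two bonds form, the same two in both members: C1-C7 and O4-C2. The double bond C1-S5 drops to a single bond. C7-C2 is a triple bond on the left and a double bond on the right. The formal charges on S5 and O4 are gone. The changed group sits directly on C1, an atom whose bonds change, on both sides of the arrow. On the left C1 is the sulfine carbon; on the right it is a ring carbon bonded to S5 and C7. In the pentafluorophenyl member a ring carbon of the group is bonded to C1, and the five fluorines are on the ring carbons past it. In the isopropyl member the group's central carbon is bonded to C1, and its two methyl groups are attached to that central carbon.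

The same structures, those optimised at B3LYP-D3(BJ)/def2-SVP, are used at both levels; what is compared throughout is the electronic reaction energy in the gas phase; either member's reaction energy is a difference between the separate, relaxed molecules of the two sides: right-hand side less left-hand side; a difference of 1.0 kcal/mol or less is too close to call; above that, the lower reaction energy is the more negative or less positive one.

The pentafluorophenyl member's reaction energy at B3LYP-D3(BJ)/def2-SVP amounts to -67.4 kcal/mol, the isopropyl member's to -71.9 kcal/mol: the isopropyl member is lower in reaction energy by 4.5 kcal/mol.

At B3LYP-D3(BJ)/def2-TZVP the pentafluorophenyl member shows a reaction energy of -49.8 kcal/mol, the isopropyl member one of -53.1 kcal/mol: the isopropyl member is lower in reaction energy by 3.3 kcal/mol.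

On paper, the isopropyl member's reaction forwards and the pentafluorophenyl member's backwards add up to an exchange, whose energy is the isopropyl member's reaction energy less the pentafluorophenyl member's.

The pentafluorophenyl member's reaction energy shifts by +17.6 kcal/mol between B3LYP-D3(BJ)/def2-SVP and B3LYP-D3(BJ)/def2-TZVP; the isopropyl member's shifts by +18.8 kcal/mol: the difference goes from -4.5 kcal/mol to -3.3 kcal/mol, a change of 1.2 kcal/mol.

Within the class (566 counted pairs from 461 reactions), signs aside, the median is 18.9 kcal/mol for a reaction energy's shift and 0.6 kcal/mol for a difference's change, and 1.3 kcal/mol bounds the change in eight pairs out of ten; 435 pairs can be ranked at B3LYP-D3(BJ)/def2-SVP, and at B3LYP-D3(BJ)/def2-TZVP the ranking is unchanged in 389, reversed in none and lost, as too close, in 46; that count includes this pair.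

If a further pair from the class is to be judged, take the difference as it stands at B3LYP-D3(BJ)/def2-SVP and use that value at B3LYP-D3(BJ)/def2-TZVP: eight pairs out of ten stay within 1.3 kcal/mol; the lower member stays the lower in 389 of 435 pairs that can be ranked; single reaction energies are shifted at least twice as much, 18.9 kcal/mol against 0.6 kcal/mol in the median; agreement between the two settings is counted; the accuracy of either level is a separate matter.

For this pair the rule is off by 1.2 kcal/mol, a miss within the 1.3 kcal/mol that covers eight pairs in ten; at B3LYP-D3(BJ)/def2-SVP as at B3LYP-D3(BJ)/def2-TZVP, the lower reaction energy belongs to the isopropyl member.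

How often such an estimate holds was counted on some computed cases of the class; for further cases it may hold less often.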